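`F/[CH:5]=[CH:2]/[CH:8]=[CH2:9].Fc1cc(F)cc(C[CH:6]=[O:7])c1`

Question: how high is the barrier of this step, and how far does that number move with the level of theory and the medium?

C5 carries a fluorine at one end of a diene, and C9 is the methylene end of the same diene. C6 is the aldehyde carbon, doubly bonded to O7, and it carries a methylene group attached to a benzene ring with two fluorines. The step as drawn is `F/[CH:5]=[CH:2]/[CH:8]=[CH2:9].Fc1cc(F)cc(C[CH:6]=[O:7])c1>>Fc1cc(F)cc(C[C@@H:6]2[CH2:9][CH:8]=[CH:2][C@H:5](F)[O:7]2)c1`.

As drawn, from left to right, this step is a hetero-Diels-Alder reaction of a diene with a heterodienophile.

Two bonds form, C9-C6 and C5-O7. C8-C2 rises to a double bond. C9-C8 drops to a single bond, C2-C5 drops to a single bond and C6-O7 drops to a single bond. At the transition state the reacting atoms form a ring of six atoms, endo.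

The forecaster judged the aldehyde to be ordinary and unactivated. It reasoned that the aryl ring would act only mildly on the carbonyl through the saturated linker. The forecaster thought that the fluorine on the diene would be a weak deactivator. One would then expect a barrier above that of an all-carbon case. The forecaster expected the step to release energy, since three pi bonds give way to two new single bonds and one pi bond. It expected a smaller gain than in an all-carbon cycloaddition, because carbon-oxygen pi bonds are strong. It reasoned that the fluorine beside the ring oxygen and the disubstituted new double bond would compensate in part.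

What follows is electronic energy at ωB97M-V/def2-TZVP on geometries from B3LYP-D3(BJ)/def2-SVP in the gas phase, with each barrier counted from the separated molecules, wherever nothing else is named. The step has to cross a barrier of 19.8 kcal/mol in electronic energy above the separated molecules at ωB97M-V/def2-TZVP//B3LYP-D3(BJ)/def2-SVP in the gas phase. The blind forecast of 26.0 kcal/mol for the barrier in electronic energy above the separated molecules at ωB97M-V/def2-TZVP//B3LYP-D3(BJ)/def2-SVP in the gas phase was 6.2 kcal/mol too high.

Now the level of theory. Keeping the structures of the saddle point and of the minima on both sides as B3LYP-D3(BJ)/def2-SVP gave them, the barrier in electronic energy above the separated molecules in the gas phase is 13.6 kcal/mol at B3LYP-D3(BJ)/def2-SVP, 15.8 kcal/mol at M06-2X/6-31G(d), 11.8 kcal/mol at PBE0-D3(BJ)/def2-SVP, 15.2 kcal/mol at PBE0-D3(BJ)/def2-TZVP and 19.8 kcal/mol at ωB97M-V/def2-TZVP. Taken as a shift, going from B3LYP-D3(BJ)/def2-SVP to M06-2X/6-31G(d)//B3LYP-D3(BJ)/def2-SVP, in electronic energy in the gas phase, raises the barrier, counted from the separated molecules, by 2.2 kcal/mol. The next comparison is of the same kind: going from B3LYP-D3(BJ)/def2-SVP to PBE0-D3(BJ)/def2-SVP//B3LYP-D3(BJ)/def2-SVP, in electronic energy in the gas phase, lowers the barrier, counted from the separated molecules, by 1.8 kcal/mol. With the triple-zeta basis, going from B3LYP-D3(BJ)/def2-SVP to PBE0-D3(BJ)/def2-TZVP//B3LYP-D3(BJ)/def2-SVP, in electronic energy in the gas phase, raises the barrier, counted from the separated molecules, by 1.6 kcal/mol.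

Solvent comes last: the barrier, counted from the separated molecules, rises by 2.7 kcal/mol on the way from the gas phase into a conductor-like polarizable continuum model of acetonitrile, at B3LYP-D3(BJ)/def2-SVP, in electronic energy, and the barrier, counted from the separated molecules, rises by 2.5 kcal/mol on the way from the gas phase into the SMD (solvation model based on density) continuum model of acetonitrile, at B3LYP-D3(BJ)/def2-SVP, in electronic energy. Next, the barrier, counted from the separated molecules, rises by 1.5 kcal/mol on the way from the gas phase into a conductor-like polarizable continuum model of toluene, at B3LYP-D3(BJ)/def2-SVP, in electronic energy, and the barrier, counted from the separated molecules, rises by 1.5 kcal/mol on the way from the gas phase into the SMD (solvation model based on density) continuum model of toluene, at B3LYP-D3(BJ)/def2-SVP, in electronic energy.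

The step has a reaction energy that comes to -29.6 kcal/mol in electronic energy between the minima at the two ends of the path at ωB97M-V/def2-TZVP//B3LYP-D3(BJ)/def2-SVP in the gas phase. The calculation also reports a reaction energy that comes to -26.7 kcal/mol in electronic energy between the minima at the two ends of the path at B3LYP-D3(BJ)/def2-SVP in the gas phase. The step closes with a reaction energy that comes to -36.3 kcal/mol in electronic energy between the separate, relaxed molecules of the two sides at ωB97M-V/def2-TZVP//B3LYP-D3(BJ)/def2-SVP in the gas phase. On this last quantity, the blind forecast of -21.0 kcal/mol for the reaction energy in electronic energy between the separate, relaxed molecules of the two sides at ωB97M-V/def2-TZVP//B3LYP-D3(BJ)/def2-SVP in the gas phase was 15.3 kcal/mol too high.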